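In the reactant `C[C:7]1=[CH:5][C:4](C)(O)[N:3]=[N:8]1` the ring as drawn has five members: C4, N3, N8, C7 and C5. C4 carries a methyl group and a hydroxyl group, C7 carries a methyl group, and C5 carries a hydrogen atom. N3 and N8 are joined by a double bond, as are C7 and C5. The products are `C[C:4](O)=[N+:3]=[N-:8]`, which keeps C4 with its methyl and hydroxyl groups and both nitrogen atoms, and `C[C:7]#[CH:5]`, which keeps C7 with its methyl group and C5.

To reach these two fragments, C7-N8 breaks and C4-C5 breaks. In the drawn structures C4-N3 rises to a double bond, while C7 and C5 end up joined by a triple bond in the three-carbon fragment. At the saddle point the reacting atoms form a ring of five atoms. The geometries of this saddle point and of the minima on both sides were optimised at B3LYP-D3(BJ)/def2-SVP in the gas phase; every other level discussed below is a single point on those structures.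

Two ring bonds are given up in the same step, and two separate molecules result. How high is the barrier for such a cleavage? How does its value depend on the level at which the energy is evaluated? What does the reaction energy amount to at each level? A convention is needed before any value is quoted: unless something else is named, an energy here is an electronic energy at B3LYP-D3(BJ)/def2-SVP in the gas phase, and a barrier is counted from the minimum at the reactant end of the path.

For the barrier, keeping the structures of the saddle point and of the minima on both sides as B3LYP-D3(BJ)/def2-SVP gave them, the barrier in electronic energy above the minimum at the reactant end of the path in the gas phase is 63.2 kcal/mol at B3LYP-D3(BJ)/def2-SVP, 63.0 kcal/mol at B3LYP/def2-SVP and 67.7 kcal/mol at M06-2X/def2-TZVP.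

The reaction energies are taken in the same order of levels. The geometry's own level yields a reaction energy of 51.0 kcal/mol in electronic energy between the minima at the two ends of the path at B3LYP-D3(BJ)/def2-SVP in the gas phase. Next stands a reaction energy of 49.4 kcal/mol in electronic energy between the minima at the two ends of the path at B3LYP/def2-SVP//B3LYP-D3(BJ)/def2-SVP in the gas phase. The third value is a reaction energy of 52.9 kcal/mol in electronic energy between the minima at the two ends of the path at M06-2X/def2-TZVP//B3LYP-D3(BJ)/def2-SVP in the gas phase.

What remains is the set of shifts against the geometry's own level, for this one saddle point only. As to the dispersion term, at B3LYP-D3(BJ)/def2-SVP, in electronic energy, the D3(BJ) dispersion term moves the barrier, counted from the minimum at the reactant end of the path, by 0.2 kcal/mol, which counts as about the same. For the third level, in electronic energy in the gas phase, the change from B3LYP-D3(BJ)/def2-SVP to M06-2X/def2-TZVP//B3LYP-D3(BJ)/def2-SVP raises the barrier, counted from the minimum at the reactant end of the path, by 4.5 kcal/mol.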